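In `[O:10]=[C:5]=[CH:3][C:2](=[O:8])c1ccncc1` a pyridine ring, joined through the ring carbon opposite its nitrogen, stands on the ketone carbon C2, and C2 carries O8 as its carbonyl oxygen. Beside C2 lies C3, a carbon with one hydrogen, and C3 is bonded to the ketene carbon C5, which carries O10. In `[O:1]=[C:9]1CCC1` the carbonyl carbon C9 carries O1 and belongs to a four-membered ring of carbons, so its two other bonds go to methylene groups of that ring.

The reaction as drawn is `c1cc([C:2]([CH:3]=[C:5]=[O:10])=[O:8])ccn1.C1C[C:9](=[O:1])C1>>c1cc([C:2]2=[CH:3][C:5](=[O:10])[O:1][C:9]3(CCC3)[O:8]2)ccn1`.

The step drawn here, read from left to right, is a [4+2] cycloaddition of an alpha-oxoketene with a carbonyl compound to a 1,3-dioxin-4-one.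

Which atoms of the two molecules meet? The ketone oxygen of the first molecule meets the carbonyl carbon of the second, and the carbonyl oxygen of the second meets the ketene carbon of the first. O8-C9 forms as a new bond. C5-O1 forms as a new bond. Two bonds form, and none breaks.

What becomes of the bonds between these atoms? C2-C3 rises to a double bond. O8-C2 drops to a single bond. C3-C5 drops to a single bond. C9-O1 drops to a single bond.

What is new in the product? The molecule `[O:10]=[C:5]1[CH:3]=[C:2](c2ccncc2)[O:8][C:9]2(CCC2)[O:1]1` has a new six-membered ring with two oxygen atoms in it. C9 now bears both O8 and O1 and remains in its four-membered ring, so it is the spiro atom shared by the two rings. C2 bears the pyridine ring and O8, C3 keeps its hydrogen, and C5 bears O10 and O1.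

Counted from the complex of the two partners: electronic energies, gas phase, geometries from B3LYP-D3(BJ)/def2-SVP throughout.

From the separated molecules this step's barrier at M06-2X/def2-TZVP reads 3.0 kcal/mol; they first bind to a complex 7.0 kcal/mol below them, and from that complex the barriers here are counted.

This step's barrier is 10.0 kcal/mol at M06-2X/def2-TZVP and 9.2 kcal/mol at ωB97M-V/def2-TZVP: it moves by -0.8 kcal/mol.

The class's own record, 248 steps computed alike: a median move of -1.1 kcal/mol, eight of ten from -1.5 kcal/mol to -0.7 kcal/mol: this step lies inside that span.

Add the class's median to a barrier at M06-2X/def2-TZVP: in eight of ten or more of these steps the sum lay within 0.4 kcal/mol of the barrier at ωB97M-V/def2-TZVP; on a next step of the class allow for as much.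

This step's own sum, 8.9 kcal/mol, misses its barrier at ωB97M-V/def2-TZVP by 0.3 kcal/mol: within the allowance; with nothing added the two barriers lie 0.8 kcal/mol apart; this step is itself among the 248 steps counted.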